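Bonds to make and break, read off the drawing: `[BH3-:4][NH3+:9].COC(OC)/[CH:6]=[N:7]/C>>[BH2:4][NH2:9].COC(OC)[CH2:6][NH:7]C`. The step drawn here, read from left to right, is a transfer of two hydrogens from an amine borane to an imine. New on the product side are H9-N7 and H4-C6; gone are H9-N9 and B4-H4. On the left stands the amine borane `[BH3-:4][NH3+:9]`, with three hydrogens on boron B4, H4 among them, and three on nitrogen N9, H9 among them. It is drawn with a formal minus charge on B4 and a formal plus charge on N9. Its partner is the imine `C/[N:7]=[CH:6]/C(OC)OC`, whose double bond joins C6 and N7. A dimethyl acetal carbon sits on C6 and a methyl group on N7. On the right, C6-N7 drops to a single bond, and `C[NH:7][CH2:6]C(OC)OC` is a secondary amine with the former H9 on N7 and two hydrogens on C6, H4 one of them. The second product, the aminoborane `[BH2:4][NH2:9]`, is drawn without formal charges, with two hydrogens on B4 and two on N9. H4 and H9 stand on neighbouring atoms in the amine borane and on neighbouring atoms in the secondary amine. The level is B3LYP-D3(BJ)/def2-SVP in the gas phase, for geometries and harmonic frequencies too; both reaction energies are differences between the separate, relaxed molecules of the two sides, product side less reactant side; the class is one in which two molecules become two others; 298.15 K, every species an ideal gas at 1 atm. For this step the calculation gives a reaction energy of -31.0 kcal/mol in electronic energy and of -28.6 kcal/mol in free energy: its correction is +2.4 kcal/mol. By itself the entropy term is +0.5 kcal/mol: no molecule is gained or lost, so little free motion is traded for vibration or back; zero-point energy and thermal enthalpy make up the other +1.9 kcal/mol of the correction. Over 2,071 computed steps of every class in which two molecules become two others (up to 23 non-hydrogen atoms), the median of the corrections is +1.9 kcal/mol and four in five fall between +0.1 kcal/mol and +3.7 kcal/mol; a step of an unknown class can go by this: add 1.9 kcal/mol to its electronic reaction energy, give or take 1.8 kcal/mol. A step run backwards has the opposite correction, though, so that estimate holds only for steps like those counted. Set apart as this class, 127 counted steps show a median correction of +1.8 kcal/mol, with +1.1 kcal/mol to +2.8 kcal/mol for four in five; this step's own correction lies inside that range. The finer rule puts the reaction energy in free energy of a further step of the class at its electronic reaction energy plus 1.8 kcal/mol, margin 1.0 kcal/mol, as far as that range reaches from the median; both margins are on the correction between the two kinds of energy, neither on the level's own error. This step by the coarser rule: -29.1 kcal/mol, against -28.6 kcal/mol from the calculation, a gap of 0.5 kcal/mol, inside that rule's margin of 1.8 kcal/mol. By the class's rule the estimate is -31.0 kcal/mol plus 1.8 kcal/mol, or -29.2 kcal/mol: a gap of 0.6 kcal/mol to the computed -28.6 kcal/mol, inside that rule's margin of 1.0 kcal/mol; of the two the rule by the count of molecules lands nearer.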